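`C[N:1]=[N+:6]=[N-:8].FC(F)C[C:3]#[CH:4]>>C[n:1]1[n:6][n:8][c:3](CC(F)F)[cH:4]1`

`COC[N:1]=[N+:6]=[N-:8].FC(F)C[C:3]#[CH:4]>>COC[n:1]1[n:6][n:8][c:3](CC(F)F)[cH:4]1`

The pair shown is made of two reactions of a single class: each time, from left to right as drawn, a 1,3-dipolar cycloaddition of an azide to an alkyne.

The methyl member and the methoxymethyl member start from the same alkyne: C4 is its terminal carbon and carries a hydrogen, and C3 carries a chain of one methylene ending in a difluoromethyl carbon. Each time the alkyne meets an organic azide, a chain of three nitrogens, N1, N6 and N8, with a formal plus on N6 and a formal minus on N8. On the right-hand side of each reaction stands one molecule, a triazole: a ring of five atoms, N1, N6, N8, C3 and C4, with the formal charges gone. The right-hand side has two bonds that the left-hand side lacks: N1-C4 and N8-C3. No pair of atoms loses its link. What is gone is the triple bond C4-C3 and the double bonds N1-N6 and N6-N8 of the azide chain; these three pairs stay joined as ring bonds. The changed group is the one on N1, an atom whose bonds change, and it stays on N1 from left to right. In the methyl member that group is a single methyl carbon. In the methoxymethyl member it is a methylene carbon on N1 carrying an oxygen, and that oxygen carries a methyl.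

Lower means more negative or less positive, and a lower member is named only where the two differ by more than 1.0 kcal/mol; neither the kind of energy nor the medium changes: each number is an electronic reaction energy in the gas phase; a reaction energy is, for both members, the difference between the separate, relaxed molecules of the two sides, left-hand side subtracted from right-hand side; the four numbers rest on the structures optimised at B3LYP-D3(BJ)/def2-SVP.

At M06-2X/def2-TZVP the reaction energy of the methyl member is -74.0 kcal/mol and that of the methoxymethyl member -72.7 kcal/mol; the methyl member's reaction energy is the lower of the two, by 1.3 kcal/mol.

The methyl member has a reaction energy of -77.2 kcal/mol at ωB97M-V/def2-TZVP, the methoxymethyl member one of -76.1 kcal/mol: a difference of 1.1 kcal/mol, and the methyl member lies lower.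

The difference, the methoxymethyl member's reaction energy less the methyl member's, is itself a reaction energy: that of a formal exchange, the methoxymethyl member's reaction run forwards and the methyl member's run backwards.

As the level changes, the methyl member's reaction energy shifts by -3.2 kcal/mol, the methoxymethyl member's by -3.4 kcal/mol; the difference was +1.3 kcal/mol and becomes +1.1 kcal/mol: a change of 0.2 kcal/mol.

Within the class (697 counted pairs from 504 reactions), the median sizes are 3.5 kcal/mol for the shift of a reaction energy and 0.2 kcal/mol for the change of a difference; in eight pairs out of ten the change stays at 0.4 kcal/mol or less; a lower member is named at M06-2X/def2-TZVP in 469 pairs; at ωB97M-V/def2-TZVP that member stays lower in 432, gives way in none, and the call is too close in 37; this pair was itself counted for the class.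

On a further pair from this class, no correction is applied: the difference at M06-2X/def2-TZVP is taken over at ωB97M-V/def2-TZVP, and eight times out of ten that misses by 0.4 kcal/mol or less; of the 469 ranked pairs the ranking survives in 432; one reaction energy alone shifts by 3.5 kcal/mol in the median, at least double the 0.2 kcal/mol of a difference; whether either level is right in itself, these counts do not say.

This pair's own difference changes by 0.2 kcal/mol between the two settings, within the rule's 0.4 kcal/mol; the methyl member stays the lower member, at M06-2X/def2-TZVP and at ωB97M-V/def2-TZVP.

How often such an estimate holds was counted on some computed cases of the class; for further cases it may hold less often.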